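`C[C:4]1(C)[CH:1]=[CH:7][CH:8]=[CH:9][S:5]1>>C[C:4](C)=[CH:1]/[CH:7]=[CH:8]\[CH:9]=[S:5]`

`C[C:4]1(C)[S:5][CH:9]=[CH:8][CH:7]=[C:1]1c1cccc(Cl)c1>>C[C:4](C)=[C:1](c1cccc(Cl)c1)/[CH:7]=[CH:8]\[CH:9]=[S:5]`

One class holds both reactions shown: taken from left to right as drawn, either one is a six-electron ring opening of a 2H-thiopyran, in which the bond from sulfur to the saturated ring carbon breaks, to an open-chain thiocarbonyl compound with a cis middle double bond.

One swap between the two structures: where the hydrogen member carries a hydrogen on C1, the 3-chlorophenyl member carries a 3-chlorophenyl group, bonded through one of its ring carbons. The left-hand side of each reaction is a six-membered ring of five carbons and one sulfur. Ring atoms by label: S5, C4, C1, C7, C8, C9, with C9 bonded to S5. C4 is the saturated ring carbon and bears two methyl groups. On the left-hand side, C1-C7 and C8-C9 are the double bonds. The right-hand side of each reaction is an open chain, its atoms in the order C4, C1, C7, C8, C9, S5, with sulfur at the end. For both members, the bond that is gone is S5-C4. C1-C7 and C8-C9 are single bonds on the right-hand side. The double bonds there are C4-C1, C7-C8 and S5-C9, all three drawn single on the left-hand side. Now the changed group: on each side it stands directly on C1, an atom whose bonds change. C1 has a double bond to C7 and a single bond to C4 on the left-hand side, and a single bond to C7 and a double bond to C4 on the right-hand side. C1 is next to C4, one end of the broken bond.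

The level B3LYP-D3(BJ)/def2-SVP and electronic energy are common to the four reaction energies; lower means further towards the negative; at 1.0 kcal/mol or less apart, two reaction energies are too close to call; right-hand side less left-hand side, taken between the reactant and the product, each at its lowest located minimum: that is either member's reaction energy; the same structures, those optimised in the gas phase, are used in both media.

In the gas phase the reaction energy of the hydrogen member is 10.9 kcal/mol and that of the 3-chlorophenyl member 15.8 kcal/mol: a difference of 4.9 kcal/mol, and the hydrogen member lies lower.

The hydrogen member's reaction energy in a conductor-like polarizable continuum model of toluene amounts to 9.6 kcal/mol, the 3-chlorophenyl member's to 15.2 kcal/mol; the hydrogen member's reaction energy is the lower of the two, by 5.6 kcal/mol.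

The 3-chlorophenyl member's reaction energy less the hydrogen member's equals the energy of an exchange on paper, in which the 3-chlorophenyl member's reaction runs forwards and the hydrogen member's backwards.

Between the gas phase and the conductor-like model of toluene the shifts in reaction energy are -1.3 kcal/mol for the hydrogen member, -0.6 kcal/mol for the 3-chlorophenyl member; the difference reads +4.9 kcal/mol in the gas phase and +5.6 kcal/mol in the conductor-like model of toluene and so changes by 0.7 kcal/mol.

From 205 reactions of this class 222 pairs were formed and counted: signs aside, the median is 0.7 kcal/mol for a reaction energy's shift and 0.3 kcal/mol for a difference's change, and 0.6 kcal/mol bounds the change in eight pairs out of ten; a lower member can be named in the gas phase in 181 pairs: in the conductor-like model of toluene the same member is lower in 177, the other in none, and the call is too close in 4; that count includes this pair.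

On a further pair from this class, the difference in the conductor-like model of toluene can be put equal to the one in the gas phase, a rule that is off by 0.6 kcal/mol or less eight times out of ten; the ranking is kept in 177 of 181 ranked pairs; the 0.3 kcal/mol of a difference compares with 0.7 kcal/mol for a reaction energy on its own: at least double; whether the continuum model is right in itself, these counts do not say.

In this pair the difference changes by 0.7 kcal/mol, outside the rule's 0.6 kcal/mol; and the hydrogen member keeps the lower reaction energy from the gas phase to the conductor-like model of toluene.

How often such an estimate holds was counted on some computed cases of the class; for further cases it may hold less often.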